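Which bonds have to be made and broken in `CC[C@H:6](C[Si](C)(C)C)[C:7](=O)[N:3]=[N+:8]=[N-:9]>>CC[C@H:6](C[Si](C)(C)C)[N:3]=[C:7]=O.[N:8]#[N:9]`? The step drawn here, read from left to right, is a Curtius rearrangement. One bond forms, C6-N3, and two bonds break, C6-C7 and N3-N8. Two further bonds remain in place and change their order: C7-N3 rises to a double bond, and N8-N9 rises to a triple bond.

What is the starting molecule? The reactant `CC[C@H:6](C[Si](C)(C)C)[C:7](=O)[N:3]=[N+:8]=[N-:9]` is a single acyl azide, a chain of three nitrogen atoms attached through N3 to the carbonyl carbon C7. The step turns this one molecule into two, `CC[C@H](C[Si](C)(C)C)N=C=O` and `N#N`.

What sits at C6? This carbon is a stereocentre with four different partners: a hydrogen, an ethyl group, a trimethylsilylmethyl group and C7. The silicon atom carries three methyl groups and is attached to C6 through one methylene carbon.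

What sits at C7 and N3? In the reactant, C7 bears a doubly bonded oxygen, C6 and N3. N3 has two neighbours, C7 through a single bond and N8 through a double bond.

What sits at the far end of the chain? N8 is the central atom of the azide and carries a formal positive charge. It is joined to N3 and N9 by double bonds. N9 is the terminal atom and carries a formal negative charge.

What is new in the products? C6 now bears N3 in the position that C7 holds in the reactant, and its stereocentre is drawn with the same mark on both sides. N3 is the nitrogen of an isocyanate group, and C7 carries two double bonds, one to N3 and one to its oxygen. N8 and N9 leave as neutral dinitrogen, joined by a triple bond.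

In this class one molecule passes through the saddle point; level, geometries and harmonic frequencies: B3LYP-D3(BJ)/def2-SVP; an ideal gas, 298.15 K, 1 atm; barriers count from the reactant at its lowest located minimum. A Gibbs free energy of activation adds to the electronic barrier the changes in zero-point energy, thermal enthalpy and, times minus the temperature, entropy. The barrier goes from 34.5 kcal/mol in electronic energy to 30.6 kcal/mol in free energy: by -3.9 kcal/mol. One molecule keeps its translation and nearly all its rotation: the entropy term alone comes to -1.4 kcal/mol. Four in five of 220 counted reactions of the class show a correction from -4.9 kcal/mol to -3.1 kcal/mol, median -3.6 kcal/mol; here it lies inside that range. What to try on a further reaction of the class: take off 3.6 kcal/mol, allow a margin of 1.3 kcal/mol; at least four cases in five stayed inside that. Here: 30.9 kcal/mol with the median correction, 30.6 kcal/mol by the calculation: 0.3 kcal/mol apart, inside the margin.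

How often such an estimate holds was counted on some computed cases of the class; for further cases it may hold less often.

On the same geometries the more reliable ωB97M-V/def2-TZVP gives this step an electronic barrier of 26.8 kcal/mol.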